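`FC(F)(F)[C:8]1=[N:6][C@@H:3](c2ccccc2Cl)[CH2:1]1`

C1-C3 is the bond that has to break in `FC(F)(F)[C:8]1=[N:6][C@@H:3](c2ccccc2Cl)[CH2:1]1>>FC(F)(F)[C:8](/[N:6]=[CH:3]/c1ccccc1Cl)=[CH2:1]`, and the drawing shows no new link between atoms that were apart. The reactant is a four-membered ring holding one nitrogen atom. C8 carries the trifluoromethyl group, and C3 carries the chlorophenyl ring. C8-N6 drops to a single bond, C1-C8 rises to a double bond, and N6-C3 rises to a double bond. The product is an open chain with a methylene end at C1. As drawn, from left to right, this step is a four-electron ring opening of a 1-azetine.

How high does the saddle point lie above the reactant? How much does that height depend on the kind of energy quoted? How much does it depend on the level of theory, with the geometries kept? And where does the path end relative to the reactant?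

For every figure that comes now, unless something else is named, an energy here is an electronic energy at ωB97M-V/def2-TZVP on geometries from B3LYP-D3(BJ)/def2-SVP in the gas phase, and a barrier is counted from the reactant at its lowest located minimum. The reactant faces a 31.7 kcal/mol barrier in electronic energy above the reactant at its lowest located minimum at ωB97M-V/def2-TZVP//B3LYP-D3(BJ)/def2-SVP in the gas phase. This is one number among several for one and the same saddle point, and the bare electronic energy is the place to start.

Zero-point energy is the vibrational energy that a molecule retains in its lowest vibrational state. Counting this term gives a 30.0 kcal/mol barrier in electronic energy with zero-point energy above the reactant at its lowest located minimum at ωB97M-V/def2-TZVP//B3LYP-D3(BJ)/def2-SVP in the gas phase. The next kind of energy is enthalpy, which gives a 30.0 kcal/mol barrier in enthalpy above the reactant at its lowest located minimum at ωB97M-V/def2-TZVP//B3LYP-D3(BJ)/def2-SVP in the gas phase. Free energy then comes to a 29.7 kcal/mol barrier in free energy (harmonic, 1 atm) above the reactant at its lowest located minimum at ωB97M-V/def2-TZVP//B3LYP-D3(BJ)/def2-SVP in the gas phase. The treatment of low modes is the next choice, and it gives a 29.9 kcal/mol barrier in free energy (low modes after Grimme, 1 atm) above the reactant at its lowest located minimum at ωB97M-V/def2-TZVP//B3LYP-D3(BJ)/def2-SVP in the gas phase. The standard state is the last choice. The harmonic treatment gives a 29.7 kcal/mol barrier in free energy (harmonic, 1 M) above the reactant at its lowest located minimum at ωB97M-V/def2-TZVP//B3LYP-D3(BJ)/def2-SVP in the gas phase. The treatment after Grimme gives a 29.9 kcal/mol barrier in free energy (low modes after Grimme, 1 M) above the reactant at its lowest located minimum at ωB97M-V/def2-TZVP//B3LYP-D3(BJ)/def2-SVP in the gas phase. The same step can be followed at the level of the geometries themselves. There, going from electronic energy to free energy (low modes after Grimme, 1 M) at B3LYP-D3(BJ)/def2-SVP in the gas phase lowers the barrier, counted from the reactant at its lowest located minimum, by 1.8 kcal/mol.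

The geometries can also stay fixed while the electronic energy is evaluated anew. For this step, on the geometries optimised at B3LYP-D3(BJ)/def2-SVP, the saddle point's and those of the minima on both sides, the barrier in electronic energy above the reactant at its lowest located minimum in the gas phase comes to 27.4 kcal/mol at B3LYP-D3(BJ)/def2-SVP, 31.2 kcal/mol at M06-2X/6-311+G(d,p), 32.1 kcal/mol at M06-2X/6-31G(d), 32.7 kcal/mol at ωB97X-D/6-311+G(d,p) and 31.7 kcal/mol at ωB97M-V/def2-TZVP. Each of these levels can then be set beside the one that produced the geometries. Set against B3LYP-D3(BJ)/def2-SVP, M06-2X/6-311+G(d,p)//B3LYP-D3(BJ)/def2-SVP raises the barrier, counted from the reactant at its lowest located minimum, by 3.8 kcal/mol, both in electronic energy in the gas phase. With the smaller of the two basis sets named for that functional, the comparison runs on. Set against B3LYP-D3(BJ)/def2-SVP, M06-2X/6-31G(d)//B3LYP-D3(BJ)/def2-SVP raises the barrier, counted from the reactant at its lowest located minimum, by 4.7 kcal/mol, both in electronic energy in the gas phase. The remaining comparison concerns the third functional. Set against B3LYP-D3(BJ)/def2-SVP, ωB97X-D/6-311+G(d,p)//B3LYP-D3(BJ)/def2-SVP raises the barrier, counted from the reactant at its lowest located minimum, by 5.3 kcal/mol, both in electronic energy in the gas phase.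

The path ends at the open chain. The step shows a reaction energy of -11.9 kcal/mol in electronic energy between the minima at the two ends of the path at B3LYP-D3(BJ)/def2-SVP in the gas phase. It also shows a reaction energy of -6.1 kcal/mol in electronic energy between the minima at the two ends of the path at ωB97M-V/def2-TZVP//B3LYP-D3(BJ)/def2-SVP in the gas phase.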